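The bonds to be made in `CC[N+:2](=[CH2:7])[O-:4].FC(F)(F)[N:9]=[CH2:1]>>CC[N:2]1[CH2:7][CH2:1][N:9](C(F)(F)F)[O:4]1` are C7-C1, between the two methylene carbons, and O4-N9, between the oxygen of the dipole and the nitrogen of the imine. C7-N2 and C1-N9, both drawn double, each drops to a single bond. The drawn product holds a five-membered ring of N2, C7, C1, N9 and O4, with the ethyl group on N2 and the trifluoromethyl group on N9. The step drawn here, read from left to right, is a 1,3-dipolar cycloaddition of a nitrone to an imine. This way round is computed here as a rival to the other one; whether partners of these two kinds take it in an experiment is not said here. At the transition state the reacting atoms form a ring of five atoms, and the arrangement is endo. How high is the barrier of this step? How does one saddle point read in each kind of energy, at each level and in each medium? And where does the step end?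

For the energies that follow, the level is ωB97M-V/def2-TZVP//B3LYP-D3(BJ)/def2-SVP in the gas phase and the energies are given in electronic energy, unless something else is named; a barrier is counted from the separated molecules. The step faces a 14.8 kcal/mol barrier in electronic energy above the separated molecules at ωB97M-V/def2-TZVP//B3LYP-D3(BJ)/def2-SVP in the gas phase. Zero-point energy comes in next and gives a 16.4 kcal/mol barrier in electronic energy with zero-point energy above the separated molecules at ωB97M-V/def2-TZVP//B3LYP-D3(BJ)/def2-SVP in the gas phase. Enthalpy is the next kind, with a 15.7 kcal/mol barrier in enthalpy above the separated molecules at ωB97M-V/def2-TZVP//B3LYP-D3(BJ)/def2-SVP in the gas phase. Free energy then brings a 29.6 kcal/mol barrier in free energy (harmonic, 1 atm) above the separated molecules at ωB97M-V/def2-TZVP//B3LYP-D3(BJ)/def2-SVP in the gas phase. The treatment of low modes after Grimme gives each vibration an entropy between that of a harmonic oscillator and that of a free rotor, closer to the rotor the softer the vibration, while zero-point energy and enthalpy stay harmonic. With that treatment the step shows a 29.9 kcal/mol barrier in free energy (low modes after Grimme, 1 atm) above the separated molecules at ωB97M-V/def2-TZVP//B3LYP-D3(BJ)/def2-SVP in the gas phase. The standard state is the final change on this ladder, and it leads to a 27.7 kcal/mol barrier in free energy (harmonic, 1 M) above the separated molecules at ωB97M-V/def2-TZVP//B3LYP-D3(BJ)/def2-SVP in the gas phase and to a 28.0 kcal/mol barrier in free energy (low modes after Grimme, 1 M) above the separated molecules at ωB97M-V/def2-TZVP//B3LYP-D3(BJ)/def2-SVP in the gas phase.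

Other levels come next. The barrier in electronic energy above the separated molecules in the gas phase, always with the saddle point and the minima on both sides as optimised at B3LYP-D3(BJ)/def2-SVP, comes to 7.3 kcal/mol at B3LYP-D3(BJ)/def2-SVP, 15.4 kcal/mol at M06-2X/def2-TZVP, 5.3 kcal/mol at PBE0-D3(BJ)/def2-SVP and 14.8 kcal/mol at ωB97M-V/def2-TZVP. Taken one at a time, set against B3LYP-D3(BJ)/def2-SVP, M06-2X/def2-TZVP//B3LYP-D3(BJ)/def2-SVP raises the barrier, counted from the separated molecules, by 8.1 kcal/mol, both in electronic energy in the gas phase. On the other side, set against B3LYP-D3(BJ)/def2-SVP, PBE0-D3(BJ)/def2-SVP//B3LYP-D3(BJ)/def2-SVP lowers the barrier, counted from the separated molecules, by 2.0 kcal/mol, both in electronic energy in the gas phase.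

Continuum models of two solvents come last. For one solvent, going from the gas phase to a conductor-like polarizable continuum model of toluene at B3LYP-D3(BJ)/def2-SVP, in electronic energy, moves the barrier, counted from the separated molecules, by 0.4 kcal/mol, which counts as about the same, and going from the gas phase to the SMD (solvation model based on density) continuum model of toluene at B3LYP-D3(BJ)/def2-SVP, in electronic energy, lowers the barrier, counted from the separated molecules, by 1.6 kcal/mol. For the other, going from the gas phase to a conductor-like polarizable continuum model of acetonitrile at B3LYP-D3(BJ)/def2-SVP, in electronic energy, lowers the barrier, counted from the separated molecules, by 1.1 kcal/mol, and going from the gas phase to the SMD (solvation model based on density) continuum model of acetonitrile at B3LYP-D3(BJ)/def2-SVP, in electronic energy, lowers the barrier, counted from the separated molecules, by 3.5 kcal/mol.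

The step closes with a 4.8 kcal/mol reaction energy in electronic energy between the minima at the two ends of the path at ωB97M-V/def2-TZVP//B3LYP-D3(BJ)/def2-SVP in the gas phase. The path also carries an 8.9 kcal/mol reaction energy in electronic energy between the minima at the two ends of the path at B3LYP-D3(BJ)/def2-SVP in the gas phase.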